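How high is the barrier for `C/[CH:6]=[CH:4]/[CH:3]=[CH:7]/Cl.c1cc(C[CH:2]=[O:5])co1>>C[C@@H:6]1[CH:4]=[CH:3][C@H:7](Cl)[C@@H:2](Cc2ccoc2)[O:5]1`, and what does its transition state look like?

On seeing the two structures, the forecaster thought that neither molecule would be strongly activated. As drawn, from left to right, this step is a hetero-Diels-Alder reaction of a diene with a heterodienophile. Partner A is `C/[CH:6]=[CH:4]/[CH:3]=[CH:7]/Cl`, which bears C3, C4, C6 and C7, and partner B is `[O:5]=[CH:2]Cc1ccoc1`, which bears C2 and O5.

You will want a number straight away, but first read the drawing atom by atom. In partner A the chain runs C6, C4, C3, C7, with the methyl group on C6 and the chlorine on C7. In partner B, C2 is the aldehyde carbon and O5 is its oxygen, and a methylene links C2 to a furan ring. Two bonds form, C7-C2 and C6-O5, and they close a six-membered ring that contains O5. C3-C4 rises to a double bond. C7-C3 drops to a single bond, C4-C6 drops to a single bond and C2-O5 drops to a single bond.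

Now back to the forecaster's reasoning. The forecaster argued that an alkyl group on the aldehyde would leave the carbonyl not especially electrophilic. It reasoned that the methyl group would donate weakly and that the chlorine would withdraw by induction. The forecaster concluded that such an unpolarized pairing would push the barrier up. It also reasoned that poor overlap of the carbonyl with the diene would push the barrier further up.

For the two new bonds, the forecaster reasoned that C2 should be the electrophilic site and that C7 should be the more nucleophilic end of the diene. The forecaster expected C7-C2 to be the shorter of the two at the transition state. C6-O5 should stay longer, since oxygen should be the less electrophilic end of the carbonyl and C6 should be the less nucleophilic end of the diene. The forecaster concluded from those two bonds that the transition state would be central.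

With that reasoning on the table, we can open the calculation and take it one question at a time: first the geometry of the saddle point, then its electrons, and at the end the energies. The reacting atoms there form a ring of six atoms, on an exo path.

What do the new bonds look like at that point? The optimised structure has C7-C2 at 2.06 Å at the transition state. The forecast of 2.05 Å for C7-C2 is 0.01 Å shorter than the calculated value and counts as a hit. For the carbon-oxygen bond, the saddle point shows C6-O5 at 2.02 Å. The forecast of 2.35 Å for C6-O5 is 0.33 Å longer than the calculated value. The finished ring has C7-C2 at 1.53 Å at the product end of the path and C6-O5 at 1.42 Å.

How far have the bonds come? By bond order is meant the Wiberg bond order in the IAO basis, by charge the IAO charge, at B3LYP-D3(BJ)/def2-SVP. The new bonds have a bond order of 0.46 for C7-C2 at the transition state and a bond order of 0.34 for C6-O5. Along the chain of partner A stand a bond order of 1.45 for C3-C4, a bond order of 1.37 for C7-C3 and a bond order of 1.41 for C4-C6. The carbonyl of partner B has a bond order of 1.43 for C2-O5. C7-C2 stands at 47% of its change in bond order, and C6-O5 stands at 36% of its change in bond order. The two forming bonds have made 42% of their change in bond order on average. The calculation assigns the pair a synchronicity of 0.87 at the transition state. The blind forecast that the transition state would be central holds: the transition state is central. The path has a single stage.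

And where does the charge sit? Partner A has given up 0.20 e of charge at the transition state, and partner B has taken up 0.20 e of charge at the transition state. The oxygen shows -0.38 e on O5 at the reactant end of the path and -0.46 e on O5 at the transition state. Turning to the frontier orbitals, the gap from the HOMO of partner A to the LUMO of partner B at B3LYP-D3(BJ)/def2-SVP, 5.4 eV, and the gap from the HOMO of partner B to the LUMO of partner A at B3LYP-D3(BJ)/def2-SVP, 5.3 eV, are about the same.

Finally the energies, which we kept back until now. Unless something else is named, an energy here is an electronic energy at ωB97M-V/def2-TZVP on geometries from B3LYP-D3(BJ)/def2-SVP in the gas phase and a barrier is counted from the separated molecules. The step as a whole comes to a reaction energy of -30.6 kcal/mol between the separate, relaxed molecules of the two sides, in electronic energy at ωB97M-V/def2-TZVP//B3LYP-D3(BJ)/def2-SVP in the gas phase. The climb can also be split by partner. The 27.1 kcal/mol of electronic energy to distort partner A, the 14.0 kcal/mol of electronic energy to distort partner B and the electronic interaction energy of -26.8 kcal/mol between them add up to the barrier of 14.3 kcal/mol in electronic energy above the separated molecules at B3LYP-D3(BJ)/def2-SVP in the gas phase.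

What happens to the climb in a continuum medium? At B3LYP-D3(BJ)/def2-SVP, in electronic energy, the SMD (solvation model based on density) continuum model of acetonitrile in place of the gas phase raises the barrier, counted from the separated molecules, by 3.4 kcal/mol. At B3LYP-D3(BJ)/def2-SVP, in electronic energy, the SMD (solvation model based on density) continuum model of toluene in place of the gas phase raises the barrier, counted from the separated molecules, by 2.1 kcal/mol.

That leaves the height of the saddle point itself, across the methods. On the geometries optimised at B3LYP-D3(BJ)/def2-SVP, the saddle point's and those of the minima on both sides, the barrier in electronic energy above the separated molecules in the gas phase comes to 14.3 kcal/mol at B3LYP-D3(BJ)/def2-SVP, 18.4 kcal/mol at M06-2X/6-311+G(d,p), 12.9 kcal/mol at PBE0-D3(BJ)/def2-SVP, 22.6 kcal/mol at ωB97X-D/def2-TZVP and 20.2 kcal/mol at ωB97M-V/def2-TZVP. The blind forecast of 28.0 kcal/mol for the barrier in electronic energy above the separated molecules at ωB97M-V/def2-TZVP//B3LYP-D3(BJ)/def2-SVP in the gas phase lies 7.8 kcal/mol over the calculated value.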